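In the reactant `C[N+:8]([B-:1](F)(F)[CH2:7][CH:6]=[CH2:4])=[C:9](C)C`, B1 is bonded to two fluorine atoms, to N8 and to the methylene carbon C7 of an allyl chain, whose other end is the methylene carbon C4, joined to C6 by a double bond. N8 bears a methyl group and a double bond to C9, which carries two methyl groups; the formal charges are positive on N8 and negative on B1. The product is `C[N:8]([B:1](F)F)[C:9](C)(C)[CH2:4][CH:6]=[CH2:7]`, with no formal charges. As drawn, from left to right, this step is a transfer of the allyl group from boron to the imine carbon within the adduct of an allylborane with an imine, over a ring of six, giving an aminoborane. The new bond C4-C9 forms, and C7-B1 breaks. C4-C6 drops to a single bond, C6-C7 rises to a double bond, and N8-C9 drops to a single bond. In the product, C9 has four neighbours: two methyl carbons, C4 and N8. B1 has three neighbours there: two fluorine atoms and N8. C7 is now the terminal methylene carbon of a vinyl group on C4, and the allyl chain is bonded to C9 through C4. As its zero a barrier has the reactant at its lowest located minimum; a solvent model enters by single points alone, on the geometries optimised in the gas phase; the barriers told here are electronic energies, all at B3LYP-D3(BJ)/def2-SVP. From the gas phase to a conductor-like polarizable continuum model of acetonitrile this step's barrier goes from 11.4 kcal/mol to 14.5 kcal/mol, a shift of +3.1 kcal/mol with the change of medium. Looking at all 81 counted steps of this class, this change of medium moves the barrier by +2.1 kcal/mol in the median; +0.9 kcal/mol to +3.2 kcal/mol covers eight of ten steps; this step is one of the counted; it lies within that span. As for a further step of this class, add 2.1 kcal/mol to its barrier in the gas phase to estimate the one in the conductor-like model of acetonitrile; that estimate has a margin of 1.2 kcal/mol, the span's greatest distance from the median; the margin speaks of the shift alone and leaves open whether the continuum model is right; more than half of the median shift is margin here (1.2 kcal/mol of 2.1 kcal/mol): the direction carries to a further step, the size much less so. For the step at hand, 11.4 kcal/mol plus 2.1 kcal/mol gives 13.5 kcal/mol; the barrier computed in the conductor-like model of acetonitrile is 14.5 kcal/mol, so that 1.0 kcal/mol lies between the two, inside the margin; had nothing been added, 3.1 kcal/mol would lie between the two.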